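In `C[C:4]#[N+:3][CH2-:5]`, C4 carries a methyl group and is triple-bonded to the positively charged N3, and N3 in turn carries C5, a methylene end with the formal negative charge. In `CCC[C:6](C)=[CH2:9]`, C6 carries a methyl group and a propyl group, while C9 is an unsubstituted methylene end. The step as drawn is `C[C:4]#[N+:3][CH2-:5].CCC[C:6](C)=[CH2:9]>>CCC[C@@:6]1(C)[C:4](C)=[N:3][CH2:5][CH2:9]1`. The step drawn here, read from left to right, is a 1,3-dipolar cycloaddition of a nitrile ylide to an alkene. C4-C6 and C5-C9 form, N3-C4 drops to a double bond and C6-C9 drops to a single bond, so a five-membered ring closes, and C6 ends up as a quaternary carbon.

The forecaster reasoned that the ylide was a high-energy species and that its nearly linear shape would need little bending, so the barrier should be low. Building the quaternary centre at C6 should push the barrier up a little. The alkene has only alkyl groups and no acceptor, and the forecaster judged that this too would raise the barrier slightly. The forecaster expected a strongly exothermic step, since two strong carbon-carbon sigma bonds and a neutral imine would replace the alkene pi bond and the charge separation of the ylide. The new quaternary carbon was thought to temper that energy slightly.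

Now the energies. Unless something else is named, barriers are counted from the separated molecules and given in electronic energy, in the gas phase, at ωB97M-V/def2-TZVP//B3LYP-D3(BJ)/def2-SVP. The calculation gives an 8.8 kcal/mol barrier at ωB97M-V/def2-TZVP//B3LYP-D3(BJ)/def2-SVP in the gas phase, in electronic energy, above the separated molecules. The blind forecast of 8.0 kcal/mol for the barrier in electronic energy above the separated molecules at ωB97M-V/def2-TZVP//B3LYP-D3(BJ)/def2-SVP in the gas phase was 0.8 kcal/mol too low, which counts as a hit.

The functional and the basis set come next. Level after level on the same structures (the saddle point and the minima on both sides, from B3LYP-D3(BJ)/def2-SVP), the barrier in electronic energy above the separated molecules in the gas phase reads 6.0 kcal/mol at B3LYP-D3(BJ)/def2-SVP, 7.9 kcal/mol at B3LYP-D3(BJ)/def2-TZVP, 9.3 kcal/mol at M06-2X/def2-TZVP and 8.8 kcal/mol at ωB97M-V/def2-TZVP. Set against B3LYP-D3(BJ)/def2-SVP, B3LYP-D3(BJ)/def2-TZVP//B3LYP-D3(BJ)/def2-SVP raises the barrier, counted from the separated molecules, by 1.9 kcal/mol; both barriers are in electronic energy in the gas phase. In the same comparison, set against B3LYP-D3(BJ)/def2-SVP, M06-2X/def2-TZVP//B3LYP-D3(BJ)/def2-SVP raises the barrier, counted from the separated molecules, by 3.3 kcal/mol; both barriers are in electronic energy in the gas phase.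

Continuum solvent models come last. The barrier, counted from the separated molecules, rises by 1.1 kcal/mol on the way from the gas phase into a conductor-like polarizable continuum model of toluene, at B3LYP-D3(BJ)/def2-SVP, in electronic energy; the barrier, counted from the separated molecules, rises by 1.5 kcal/mol on the way from the gas phase into the SMD (solvation model based on density) continuum model of toluene, at B3LYP-D3(BJ)/def2-SVP, in electronic energy. The barrier, counted from the separated molecules, rises by 1.9 kcal/mol on the way from the gas phase into a conductor-like polarizable continuum model of acetonitrile, at B3LYP-D3(BJ)/def2-SVP, in electronic energy; the barrier, counted from the separated molecules, rises by 2.1 kcal/mol on the way from the gas phase into the SMD (solvation model based on density) continuum model of acetonitrile, at B3LYP-D3(BJ)/def2-SVP, in electronic energy.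

What remains is where the step leads. The path closes with a reaction energy of -72.3 kcal/mol at ωB97M-V/def2-TZVP//B3LYP-D3(BJ)/def2-SVP in the gas phase, in electronic energy, between the minima at the two ends of the path. It also carries a reaction energy of -64.2 kcal/mol at B3LYP-D3(BJ)/def2-SVP in the gas phase, in electronic energy, between the minima at the two ends of the path. The step has a reaction energy of -76.8 kcal/mol at ωB97M-V/def2-TZVP//B3LYP-D3(BJ)/def2-SVP in the gas phase, in electronic energy, between the separate, relaxed molecules of the two sides. Concerning the overall energy, the blind forecast of -54.0 kcal/mol for the reaction energy in electronic energy between the separate, relaxed molecules of the two sides at ωB97M-V/def2-TZVP//B3LYP-D3(BJ)/def2-SVP in the gas phase was 22.8 kcal/mol too high.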